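The question: for the step `c1coc(/[CH:1]=[CH:3]\[CH2:8][N:7]=[N+:5]=[N-:6])c1>>c1coc([C@@H:1]([N:6]=[N+:5]=[N-:7])[CH:3]=[CH2:8])c1`, which bonds change, what does the transition state look like, and how high is the barrier?

On the left, C1 carries the furan ring and a hydrogen, and a double bond joins it to C3. C3 is joined to the methylene carbon C8, and C8 carries the azide chain through N7, with N5 in the middle and N6 at the free end. On the right, C1 carries four different groups: the furan ring, the azide chain, now bound through N6, a hydrogen and C3. C3 and C8 make up a vinyl group with a terminal methylene.

As drawn, from left to right, this step is a [3,3]-sigmatropic shift of an allylic azide (Winstein rearrangement).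

One bond forms, N6-C1, and one breaks, N7-C8. C3-C1 drops to a single bond and C8-C3 rises to a double bond. Charges are IAO charges and bond orders are Wiberg bond orders in the IAO basis, at B3LYP-D3(BJ)/def2-SVP.

How far apart are the two reacting ends at the saddle point, and is one bond further along than the other? The optimised saddle point, with a single imaginary frequency of 265i cm-1, has lengths of 2.18 Å for N6-C1 and 2.29 Å for N7-C8 at the transition state. The two bonds there carry an N6-C1 bond order of 0.31 and an N7-C8 bond order of 0.26. In terms of progress, N6-C1 has covered 33% of the way to its product bond order, and N7-C8 has covered 73% of the way to its product bond order. As for the sequence, along the path N6-C1 lags behind N7-C8.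

What of the azide chain itself? N6-N5 and N5-N7 are both drawn as double bonds on each side. The calculation has an N6-N5 bond order of 1.87 at the transition state and an N5-N7 bond order of 1.95.

Does an intermediate lie between the two ends, and where does the saddle point stand? The path runs in one stage, and the transition state is central. The two forming and breaking bonds have made 53% of their change in bond order on average at the transition state.

How high is the climb? Energies are given in electronic energy at ωB97M-V/def2-TZVP//B3LYP-D3(BJ)/def2-SVP in the gas phase, unless something else is named, and a barrier is counted from the minimum at the reactant end of the path. The calculation gives a barrier in electronic energy above the minimum at the reactant end of the path at ωB97M-V/def2-TZVP//B3LYP-D3(BJ)/def2-SVP in the gas phase that comes to 29.3 kcal/mol.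

What does a surrounding continuum do to this barrier? Going from the gas phase to a conductor-like polarizable continuum model of acetonitrile at B3LYP-D3(BJ)/def2-SVP, in electronic energy, lowers the barrier, counted from the reactant at its lowest located minimum, by 2.6 kcal/mol.

Where does the step end? The two ends of the path are separated by a reaction energy in electronic energy between the minima at the two ends of the path at ωB97M-V/def2-TZVP//B3LYP-D3(BJ)/def2-SVP in the gas phase that comes to 3.9 kcal/mol.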